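`CC(C)(C)[C:3]#[N+:5][N-:8]C.CO[CH:7]=[CH2:6]`

Bonds to make and break at C3, N5, N8, C6 and C7, as drawn: `CC(C)(C)[C:3]#[N+:5][N-:8]C.CO[CH:7]=[CH2:6]>>CO[C@@H:7]1[N:8](C)[N:5]=[C:3](C(C)(C)C)[CH2:6]1`. The step drawn here, read from left to right, is a 1,3-dipolar cycloaddition of a nitrile imine to an alkene.

Left side, two molecules. `C[N-:8][N+:5]#[C:3]C(C)(C)C` is the nitrile imine: C3 carries a tert-butyl group and is triply bonded to N5, N5 bears the formal plus charge and is linked to N8, and N8 bears the formal minus charge and a methyl group. `[CH2:6]=[CH:7]OC` is methyl vinyl ether: its carbon-carbon double bond joins C6, a methylene end with two hydrogens, to C7, which has one hydrogen and the methoxy group.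

Right side, one uncharged molecule, `CO[C@H:7]1[CH2:6][C:3](C(C)(C)C)=[N:5][N:8]1C`. Two bonds form: C3-C6 and N8-C7. C6-C7 drops to a single bond, and C3-N5 is drawn as a double bond on the product side. The new ring has five atoms, and it runs C3, N5, N8, C7, C6. N8 has three neighbours in the product: the methyl carbon, N5 and C7. C7 has four different neighbours, namely hydrogen, the methoxy oxygen, N8 and C6, and the product is drawn with one configuration at that centre.

The two levels differ in how the energy is computed, not in the structures: the geometries are those of B3LYP-D3(BJ)/def2-SVP; all energies are electronic energies in the gas phase; each reaction energy is taken between the separate, relaxed molecules of the two sides. This step's reaction energy reads -65.7 kcal/mol at B3LYP-D3(BJ)/def2-SVP and -57.9 kcal/mol at B3LYP-D3(BJ)/def2-TZVP; that is a shift of +7.8 kcal/mol. Within the class, over 323 counted steps, the same change of level shifts the reaction energy by +6.8 kcal/mol in the median, by +5.8 kcal/mol to +9.1 kcal/mol in eight of ten; this step, one of those counted, lies inside that span. As to a further step of the class, the estimate of the reaction energy at B3LYP-D3(BJ)/def2-TZVP is the value at B3LYP-D3(BJ)/def2-SVP plus 6.8 kcal/mol, allowing 2.3 kcal/mol, as far as that span reaches from the median; such a margin covers the move from one level to the other and says nothing of the error left at the second. This step by the rule: -65.7 kcal/mol plus 6.8 kcal/mol comes to -58.9 kcal/mol, against -57.9 kcal/mol at B3LYP-D3(BJ)/def2-TZVP, a gap of 1.0 kcal/mol, inside the margin. B3LYP-D3(BJ)/def2-TZVP puts this step's reaction energy too high: on the same geometries ωB97M-V/def2-TZVP gives -70.9 kcal/mol.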